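`CC(C)/[CH:5]=[S+:7]/[O-:3].C/[CH:9]=[CH:2]\CC#N`

The ring in which the bonds change consists, at the saddle point, of the five reacting atoms C5, S7, O3, C9 and C2 of the reaction `CC(C)/[CH:5]=[S+:7]/[O-:3].C/[CH:9]=[CH:2]\CC#N>>CC(C)[C@@H:5]1[S:7][O:3][C@H:9](C)[C@@H:2]1CC#N`. As drawn, from left to right, this step is a 1,3-dipolar cycloaddition of a sulfine (a thiocarbonyl oxide) to an alkene. This sulfine has two forms, and this step starts from the one with the larger group on carbon across from the oxygen; its barrier and reaction energy count from that form alone. The drawn structures show what has to change. C5 carries the isopropyl group and is double-bonded to S7, which also holds O3; the formal positive charge stands on S7 and the formal negative charge on O3. In the alkene, C9 bears a methyl group and C2 a cyanomethyl group. Two bonds form, C5-C2 and O3-C9. C5-S7 drops to a single bond, and C2-C9 drops to a single bond in the same step. The saddle point is endo, with methyl as the reference group.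

The saddle point and the minima on both sides were optimised at B3LYP-D3(BJ)/def2-SVP, and every other level named below is a single point on those structures. How high is the barrier at the level of the geometries? How far does that number differ from level to level, and what reaction energy goes with each barrier?

Unless something else is named, barriers are counted from the separated molecules and given in electronic energy, in the gas phase, at B3LYP-D3(BJ)/def2-SVP. The level of the geometries yields a barrier of 7.7 kcal/mol at B3LYP-D3(BJ)/def2-SVP in the gas phase, in electronic energy, above the separated molecules. The step as a whole comes to a -44.1 kcal/mol reaction energy at B3LYP-D3(BJ)/def2-SVP in the gas phase, in electronic energy, between the separate, relaxed molecules of the two sides.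

The three levels that share one basis set come next, one functional after another. The first of these single points comes out at a barrier of 18.4 kcal/mol at M06-2X/def2-TZVP//B3LYP-D3(BJ)/def2-SVP in the gas phase, in electronic energy, above the separated molecules. The same level returns a -36.2 kcal/mol reaction energy at M06-2X/def2-TZVP//B3LYP-D3(BJ)/def2-SVP in the gas phase, in electronic energy, between the separate, relaxed molecules of the two sides. In electronic energy in the gas phase, the change from B3LYP-D3(BJ)/def2-SVP to M06-2X/def2-TZVP//B3LYP-D3(BJ)/def2-SVP raises the barrier, counted from the separated molecules, by 10.7 kcal/mol.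

The second single point on the same structures gives a barrier of 15.9 kcal/mol at PBE0-D3(BJ)/def2-TZVP//B3LYP-D3(BJ)/def2-SVP in the gas phase, in electronic energy, above the separated molecules. For the step as a whole it gives a -33.7 kcal/mol reaction energy at PBE0-D3(BJ)/def2-TZVP//B3LYP-D3(BJ)/def2-SVP in the gas phase, in electronic energy, between the separate, relaxed molecules of the two sides. In electronic energy in the gas phase, the change from B3LYP-D3(BJ)/def2-SVP to PBE0-D3(BJ)/def2-TZVP//B3LYP-D3(BJ)/def2-SVP raises the barrier, counted from the separated molecules, by 8.2 kcal/mol.

Third in this group comes a barrier of 18.8 kcal/mol at ωB97M-V/def2-TZVP//B3LYP-D3(BJ)/def2-SVP in the gas phase, in electronic energy, above the separated molecules. Beside it stands a -35.3 kcal/mol reaction energy at ωB97M-V/def2-TZVP//B3LYP-D3(BJ)/def2-SVP in the gas phase, in electronic energy, between the separate, relaxed molecules of the two sides. In electronic energy in the gas phase, the change from B3LYP-D3(BJ)/def2-SVP to ωB97M-V/def2-TZVP//B3LYP-D3(BJ)/def2-SVP raises the barrier, counted from the separated molecules, by 11.1 kcal/mol.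

A different basis set enters with the last single point, which gives a barrier of 15.4 kcal/mol at ωB97X-D/6-311+G(d,p)//B3LYP-D3(BJ)/def2-SVP in the gas phase, in electronic energy, above the separated molecules. The step there carries a -41.9 kcal/mol reaction energy at ωB97X-D/6-311+G(d,p)//B3LYP-D3(BJ)/def2-SVP in the gas phase, in electronic energy, between the separate, relaxed molecules of the two sides. In electronic energy in the gas phase, the change from B3LYP-D3(BJ)/def2-SVP to ωB97X-D/6-311+G(d,p)//B3LYP-D3(BJ)/def2-SVP raises the barrier, counted from the separated molecules, by 7.7 kcal/mol.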